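`c1ccc([N+:7](=[CH2:8])[O-:4])cc1.C1CC1[C:3]#[CH:5]`

Five reacting atoms, N7, C8, C3, C5 and O4, make up the ring of the transition state in this step: `c1ccc([N+:7](=[CH2:8])[O-:4])cc1.C1CC1[C:3]#[CH:5]>>c1ccc([N:7]2[CH2:8][C:3](C3CC3)=[CH:5][O:4]2)cc1`. The step drawn here, read from left to right, is a 1,3-dipolar cycloaddition of a nitrone to an alkyne. Take nothing here on trust, and read the drawing atom by atom. The nitrone is `[CH2:8]=[N+:7]([O-:4])c1ccccc1`: N7 carries the phenyl ring, stands double-bonded to the methylene carbon C8 and single-bonded to O4, and the drawing puts a formal positive charge on N7 and a formal negative charge on O4. The alkyne is `[CH:5]#[C:3]C1CC1`: C3 carries the cyclopropyl group and is triple-bonded to C5, and C5 carries the terminal hydrogen. The drawn product is `[CH:5]1=[C:3](C2CC2)[CH2:8][N:7](c2ccccc2)[O:4]1`, a five-membered ring running N7, C8, C3, C5, O4 and back to N7, with the phenyl ring still on N7 and the cyclopropyl group still on C3.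

Count the changes in the drawing with care. Two bonds form: C8-C3 forms between the methylene carbon and the alkyne carbon that bears the cyclopropyl group, and O4-C5 forms between the oxygen and the terminal alkyne carbon. C8-N7 drops to a single bond. C3-C5, drawn triple, stands as a double bond in the new ring. Two things stay open: the height of the climb and the place of its top on the path.

The path has a single stage. A sceptic asks for the terms before any number. Unless the sentence names something else, read every energy as electronic energy at B3LYP-D3(BJ)/def2-SVP in the gas phase and every barrier as measured from the complex of the two partners. The bond orders are of Wiberg's kind, in the IAO basis and the charges are IAO charges.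

How far does C8 stand from C3, and O4 from C5? The point at 1% of the stretch of the path in which the bonds change has an electronic energy at B3LYP-D3(BJ)/def2-SVP in the gas phase of 7.1 kcal/mol above the complex of the two partners, with 2.70 Å for C8-C3 (bond order 0.05), 2.54 Å for O4-C5 (0.06).

Where does the transition state lie? 39% of the stretch of the path in which the bonds change lies before the transition state. How far have the two forming bonds come there? At the transition state the two forming bonds stand, on average, at 30% of their change in bond order; under 40% counts as early and over 60% as late, so it is early; the per cent of the stretch measures something else, the place on the way. And how high is the top? The calculation finds a 14.6 kcal/mol barrier above the complex of the two partners, in electronic energy at B3LYP-D3(BJ)/def2-SVP in the gas phase. A second calculation sets beside it an 18.2 kcal/mol barrier above the complex of the two partners, in electronic energy at ωB97M-V/def2-TZVP//B3LYP-D3(BJ)/def2-SVP in the gas phase.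

Back to the atoms of C8-C3 and O4-C5: what distances part them at the next point worth checking? The point at 50% of the stretch of the path in which the bonds change has an electronic energy at B3LYP-D3(BJ)/def2-SVP in the gas phase of 12.6 kcal/mol above the complex of the two partners, with 2.05 Å for C8-C3 (bond order 0.50), 2.04 Å for O4-C5 (0.44). From the point at 50% of that stretch the energy has 58.3 kcal/mol yet to fall to the minimum at the product end of the path. The step as drawn has a reaction energy that comes to -45.7 kcal/mol between the minima at the two ends of the path, in electronic energy at B3LYP-D3(BJ)/def2-SVP in the gas phase.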